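Start at the reactant end of the path, where every bond is still the bond of the two starting molecules. The reaction as drawn is `[F:3][C:9][F:2].CC(C)C(C)(C)[C:5]#[CH:7]>>CC(C)C(C)(C)[C:5]1=[CH:7][C@@:9]1([F:3])[F:2]`. As drawn, from left to right, this step is an addition of a singlet carbene to an alkyne (a cyclopropene forms).

On the left stand two molecules. One is difluorocarbene, `[F:3][C:9][F:2]`: three atoms, a central carbon C9 with the fluorines F3 and F2 on it. C9 has those two neighbours and nothing else, and it carries no hydrogen. The other molecule is a terminal alkyne, `[CH:7]#[C:5]C(C)(C)C(C)C`, with eight carbons in all. Its triple bond runs between C5 and C7. C7 is the end of the chain and bears one hydrogen. C5 is the inner carbon of the alkyne and bears one substituent, attached through a carbon with no hydrogen on it. That neighbouring carbon carries two methyl groups and an isopropyl group, so a branched alkyl group stands right beside the triple bond. Atom by atom, then, the carbons that change their bonding bear this: C9 two fluorines, C7 one hydrogen, C5 the branched alkyl group.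

On the right stands one molecule, `CC(C)C(C)(C)[C:5]1=[CH:7][C:9]1([F:3])[F:2]`. Every atom of the two starting molecules is in it. Two bonds form, and both end on C9: C9-C7 is a new bond, and C9-C5 is a new bond. C7-C5 goes from a triple bond to a double bond. No bond breaks outright. C5, C7 and C9 now make up a three-membered ring, with the double bond between C5 and C7 as one of its sides.

Count the neighbours on the right. C9 has four: C5, C7, F3 and F2, the two fluorines still drawn with single bonds. C7 has three: C5, C9 and its hydrogen. C5 has three as well: C7, C9 and the branched alkyl group, which comes through the reaction with its carbons as they were. So C9 picks up two new neighbours, while C5 and C7 pick up one each. The path runs from the two separate molecules on the left to this ring on the right.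

At B3LYP-D3(BJ)/def2-SVP in the gas phase: electronic energies, counted from the complex of the two partners; a bond's progress is the share made of its change in Wiberg bond order between the path's two ends. This step's barrier is 9.9 kcal/mol and its reaction energy -52.5 kcal/mol. The saddle point has C9-C7 at 2.47 Å (bond order 0.36) and C9-C5 at 1.94 Å (bond order 0.42). On the mean the two forming bonds have come 38% of their way at the saddle point; the 141 steps of its class computed alike show a median of 26%, eight of ten between 19% and 36%: this step lies over the upper end of that span. Of these steps the half with a reaction energy of -64.2 kcal/mol or under has its saddle points at a median of 25%, the other half at 31%: in this class the bonds have come less far at the saddle points of the more downhill steps; this step is of the less downhill half. Beside two other classes computed alike, from the most downhill on, each with its median reaction energy and the median of how far the bonds have come at its saddle points: this step's own class, 141 steps: -64.2 kcal/mol, 26%; 376 steps of the kind a [2+2] cycloaddition of a ketene with a carbonyl compound to a beta-lactone: -30.4 kcal/mol, 34%; 51 steps of the kind a ring opening of an aziridine to an azomethine ylide: -1.2 kcal/mol, 58%. Within 10 points of the median of this step's class: there lie eight of ten or more of its steps, and so much a next step of the class has to allow for; less far the more downhill that next step is. At the more reliable ωB97M-V/def2-TZVP the median reaction energy for the ring opening of an aziridine to an azomethine ylide would be about +7 kcal/mol in place of -1.2 kcal/mol, so over half of the steps counted for it are uphill, not downhill.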